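`C=C/[CH:4]=[CH:7]\[CH:6]=[CH:2]/[CH2:8]NC(C)=O>>C=C[CH2:4]/[CH:7]=[CH:6]\[CH:2]=[CH:8]\NC(C)=O`

`C=C/[CH:4]=[CH:7]\[CH:6]=[CH:2]/[CH2:8]c1ccc(F)cc1>>C=C[CH2:4]/[CH:7]=[CH:6]\[CH:2]=[CH:8]\c1ccc(F)cc1`

The pair shown is made of two reactions of a single class: from left to right as drawn, a [1,5]-sigmatropic hydrogen shift each time.

Both members are built on one open chain of seven carbons: a vinyl group on C4, then C7, C6, C2 and C8 in a row, with H8 as the hydrogen to watch. On the left-hand side of each reaction, C8 closes the chain and carries two hydrogens, H8 among them, while C4 carries one. On the right-hand side stands an isomer of the starting molecule, with two hydrogens on C4, H8 among them, and one on C8. Reading from left to right, in both members H8-C4 forms and H8-C8 breaks. C8-C2 rises to a double bond, and C6-C7 rises to a double bond. C2-C6 drops to a single bond, and C7-C4 drops to a single bond. The one group that differs is the group on C8: an acetamido group, bonded through its nitrogen, in the acetamido member, and a 4-fluorophenyl group, bonded through a ring carbon, in the 4-fluorophenyl member. On both sides of each reaction that group sits directly on an atom whose bonds change: on the left-hand side on the carbon that holds H8, and on the right-hand side on a carbon of the new C8-C2 double bond.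

The reaction energies compared are electronic ones, from the single level B3LYP-D3(BJ)/def2-SVP; for both members the reaction energy is taken between the reactant and the product, each at its lowest located minimum, right-hand side less left-hand side; a difference of 1.0 kcal/mol or less is too close to call; above that, the lower reaction energy is the more negative or less positive one; the four numbers rest on the structures optimised in the gas phase.

The reaction energies in the gas phase are -0.8 kcal/mol (the acetamido member) and 0.8 kcal/mol (the 4-fluorophenyl member); the two differ by 1.6 kcal/mol, with the acetamido member the lower.

The acetamido member's reaction energy in a conductor-like polarizable continuum model of toluene amounts to -0.8 kcal/mol, the 4-fluorophenyl member's to 0.8 kcal/mol; the difference comes to 1.6 kcal/mol, and the lower value belongs to the acetamido member.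

The difference, the 4-fluorophenyl member's reaction energy less the acetamido member's, is what a formal exchange would cost or give: the 4-fluorophenyl member's reaction forwards together with the acetamido member's backwards.

From the gas phase to the conductor-like model of toluene, 0.0 kcal/mol is the shift of the acetamido member's reaction energy and 0.0 kcal/mol that of the 4-fluorophenyl member's; the difference is +1.6 kcal/mol both times: unchanged to the tenth.

From 105 reactions of this class 146 pairs were formed and counted: one reaction energy shifts by 0.2 kcal/mol and a pair's difference by 0.2 kcal/mol (median sizes); in eight pairs out of ten the difference changes by 0.4 kcal/mol at most; 81 pairs can be ranked in the gas phase, and in the conductor-like model of toluene the ranking is unchanged in 71, reversed in none and lost, as too close, in 10; that count includes this pair.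

If the pair is a new one of this class, the difference in the gas phase serves as the estimate in the conductor-like model of toluene, to within 0.4 kcal/mol eight times out of ten; the ranking is kept in 71 of 81 ranked pairs; here the difference is no steadier than a single reaction energy, whose median shift is 0.2 kcal/mol against 0.2 kcal/mol; agreement between the two settings is counted; the accuracy of the continuum model is a separate matter.

In this pair the difference is the same to the tenth at both settings, within the rule's 0.4 kcal/mol; and the acetamido member keeps the lower reaction energy from the gas phase to the conductor-like model of toluene.

How often such an estimate holds was counted on some computed cases of the class; for further cases it may hold less often.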